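Notes to self on the ring opening of `O=[C:8]1[CH2:4]C(O)[CH2:2]1` to `[CH3:2][C@@H](O)[CH:4]=[C:8]=O`. Start from what is drawn. The reactant is a ring of four carbons. C8 is the carbonyl carbon, and it has two ring neighbours: C4, which carries H4, and the methylene carbon C2. The remaining ring carbon sits opposite C8, is joined to both C4 and C2, and bears the hydroxyl group. With labels the reaction is `O=[C:8]1[CH2:4]C(O)[CH2:2]1>>O=[C:8]=[CH:4][C@H](O)[CH3:2]`.

Reading the two sides against each other: C8-C2 breaks, which opens the ring. C4-H4 breaks and C2-H4 forms, so the hydrogen goes from one side of the carbonyl carbon to the other. C4-C8 rises to a double bond, which leaves C4, C8 and the oxygen as a ketene unit, and C2 ends up as a methyl group on the carbinol carbon. The reacting atoms H4, C4, C8 and C2 make up a ring of four atoms at the transition state.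

What one would expect from the structures alone, as retold from a blind forecast. The forecaster reasoned that a hydrogen crossing so tight an array would have to bridge carbons that are being pulled apart, so that the barrier should be high. It reasoned that opening the small ring and the developing ketene would help somewhat, and it expected the hydroxyl group to stay a spectator. The forecaster thought C8-C2 was the weakest link and could stretch cheaply. In the forecaster's view H4 would stay on C4 until C2 was able to accept it, so that the ring bond should go first and C4-H4 afterwards. The forecaster pictured a ring-opening stage and then a stage in which the hydrogen would complete its jump. The transition state was expected in the middle of the path, with the hydrogen still bridging.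

Now the calculation. Conventions for everything below: the level is B3LYP-D3(BJ)/def2-SVP in the gas phase and the energies are given in electronic energy, unless something else is named; a barrier is counted from the minimum at the reactant end of the path. Also, charges are IAO charges and bond orders are Wiberg bond orders in the IAO basis.

Walk the path from the reactant end. The things to look at near the start are where H4 sits relative to its two carbons and how long the ring bond is: at 4% of the stretch of the path in which the bonds change the electronic energy at B3LYP-D3(BJ)/def2-SVP in the gas phase is 17.2 kcal/mol above the minimum at the reactant end of the path, with C2-H4 at 2.39 Å (bond order 0.00), C4-H4 at 1.13 Å (0.85), C8-C2 at 1.71 Å (0.87).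

Next question: how high is the top? The path reaches a barrier in electronic energy above the minimum at the reactant end of the path at B3LYP-D3(BJ)/def2-SVP in the gas phase that comes to 79.3 kcal/mol. A single-point check on the same geometry yields a barrier in electronic energy above the minimum at the reactant end of the path at ωB97M-V/def2-TZVP//B3LYP-D3(BJ)/def2-SVP in the gas phase that comes to 81.6 kcal/mol. On the height, the blind forecast of 65.0 kcal/mol for the barrier in electronic energy above the minimum at the reactant end of the path at B3LYP-D3(BJ)/def2-SVP in the gas phase was 14.3 kcal/mol too low.

Where does that top lie? The transition state lies at 46% of the stretch of the path in which the bonds change. The blind forecast that the transition state would be central holds: judged by how far the bond changes have come, the transition state is central.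

Past the top, check which carbon now owns H4 and what remains of the ring bond: at 75% of the stretch of the path in which the bonds change the electronic energy at B3LYP-D3(BJ)/def2-SVP in the gas phase is 50.2 kcal/mol above the minimum at the reactant end of the path, with C2-H4 at 1.16 Å (bond order 0.68), C4-H4 at 2.05 Å (0.02), C8-C2 at 2.00 Å (0.20).

Do the bonds change one after the other? For the two bonds to hydrogen, along the path C2-H4 lags behind C4-H4. Regarding the ring bond against the old bond to hydrogen, the blind forecast that C8-C2 would change before C4-H4 along the path has the bond orders leaning against it: they are about level near the start and put C4-H4 ahead past the top, though it does not lead by enough on every measure for a firm call. As to the overall form of the path, the forecast that the path would run in two stages does not hold: along the path the bonds change in one stage.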